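Let us begin at what looks like a fork. Both paths start from the same molecule, `C/[C:7]([C:9](=[O:8])[O:3]O)=[CH:2]\N`, and you can write the whole change for path 2 as `C/[C:7]([C:9](=[O:8])[O:3]O)=[CH:2]\N>>C[C:7](=[C:9]=[O:8])[C@H:2](N)[O:3]O`. Path 1 is drawn with the very same bonds changing; its product appears as `C[C:7](=[C:9]=[O:8])[CH:2](N)[O:3]O`, while path 2 ends at `C[C:7](=[C:9]=[O:8])[C@H:2](N)[O:3]O`. What differs, then? In the drawings only this: the product of path 2 carries a stereo mark at C2, and the product of path 1 is drawn with none. The two paths are one and the same reaction, which gives both enantiomers, and any gap between their numbers comes only from the shapes of the structures computed, not from the hand or stereo mark drawn. The two routes go by their names, path 1 and path 2.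

Now read the bonds off the drawing with me. O3 is the oxygen of the hydroperoxy group that is bonded to the carbonyl carbon C9. In the product that oxygen is attached to C2, the carbon that bears the amino group. C2-O3 forms. C9-O3 breaks. The double bond C7-C2 drops to a single bond, and C9-C7 rises to a double bond, which leaves C9 doubly bonded on both sides, to C7 and to O8. You see a migration of the hydroperoxy group from one carbon to another, two atoms along the chain.

Which atoms take part in a ring at the saddle point? C2, O3, C9 and C7 make a ring of four atoms, and O8 is outside it, with its bond to C9.

Three questions are open. How far have the forming and the breaking bond come when each path reaches its saddle point? How high is each barrier? How much energy separates the two ends of each path?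

Take the bonds to begin with, and note the convention: the charges are IAO charges and the bond orders are of Wiberg's kind, in the IAO basis, at B3LYP-D3(BJ)/def2-SVP. On path 2, the two forming and breaking bonds have made 51% of their change in bond order on average at the transition state of path 2. On path 1, the two forming and breaking bonds have made 41% of their change in bond order on average at the transition state of path 1. Where does that place the saddle points along the way? In the calculation, the transition state is central in both paths.

Next we need energies, and again a convention comes with them: the level is ωB97M-V/def2-TZVP//B3LYP-D3(BJ)/def2-SVP in the gas phase and the energies are given in electronic energy, unless something else is named; a barrier is counted from the minimum at the reactant end of the path. Start with the geometries' own level. Path 2 has a barrier of 48.6 kcal/mol in electronic energy above the minimum at the reactant end of the path at B3LYP-D3(BJ)/def2-SVP in the gas phase on path 2. Path 1 has a barrier of 50.5 kcal/mol in electronic energy above the minimum at the reactant end of the path at B3LYP-D3(BJ)/def2-SVP in the gas phase on path 1.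

And with the refined energies on the same geometries? Here the computed result is that going from path 1 to path 2 lowers the barrier in electronic energy above the minimum at the reactant end of the path at ωB97M-V/def2-TZVP//B3LYP-D3(BJ)/def2-SVP in the gas phase by 1.8 kcal/mol, from 50.7 kcal/mol to 48.9 kcal/mol. The verdict comes with it: path 2 has the lower barrier of the paths computed, but this only compares two calculations of the same reaction and is not a choice between products.

What about the two ends of each path? The calculation finds that the reaction energy in electronic energy between the minima at the two ends of the path at ωB97M-V/def2-TZVP//B3LYP-D3(BJ)/def2-SVP in the gas phase on path 1, 28.7 kcal/mol, and that on path 2, 28.5 kcal/mol, are about the same.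

Now ask what sets the two saddle points apart. Begin with what they share: the two paths are about the same in the charge on C2, the charge on C9, the charge on O3 and the synchronicity, all at the transition state. Is anything left that differs? Yes, the progress of the two bonds to O3: the mean share of their change in bond order that the two forming and breaking bonds have made at the transition state of path 1, 41%, is smaller than that at the transition state of path 2, 51%.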